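`C[CH2:1][OH:5].COC(=O)C[C@H](C)[CH:7]=[O:4]>>C[CH:1]=[O:5].COC(=O)C[C@H](C)[CH2:7][OH:4]`

`C[CH2:1][OH:5].C[C@@H](F)[CH:7]=[O:4]>>C[CH:1]=[O:5].C[C@@H](F)[CH2:7][OH:4]`

The two reactions shown share their class: either one, taken from left to right as drawn, is an uncatalysed transfer of two hydrogens from an alcohol to a carbonyl group.

Both reactions share one partner: ethanol stands on the left-hand side, and acetaldehyde, which carries C1 and O5, stands on the right-hand side. The other partner belongs to its member. In the (methoxycarbonyl)methyl member, the aldehyde `COC(=O)C[C@H](C)[CH:7]=[O:4]` stands on the left-hand side and the primary alcohol `COC(=O)C[C@H](C)[CH2:7][OH:4]` on the right-hand side. In the fluoro member, the aldehyde `C[C@@H](F)[CH:7]=[O:4]` stands on the left-hand side and the primary alcohol `C[C@@H](F)[CH2:7][OH:4]` on the right-hand side. The bond changes are the same in both members. The right-hand side has the bonds H1-C7 and H5-O4, which are absent from the left-hand side, while H1-C1 and O5-H5 are gone. C1-O5 rises to a double bond, and C7-O4 drops to a single bond. The one group that is changed is the (methoxycarbonyl)methyl group of the one member, which the fluoro group replaces in the other. On each side of each reaction, this group is attached to the carbon bonded to C7, and so it stands next to an atom whose bonds change.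

Either member's reaction energy is a difference between the separate, relaxed molecules of the two sides: right-hand side less left-hand side; the four reaction energies are electronic energies, computed for the gas phase; which member has the lower, that is the more negative, reaction energy is said only for differences above 1.0 kcal/mol; reactants and products keep the structures optimised at B3LYP-D3(BJ)/def2-SVP, at whichever level their energy is computed.

At B3LYP-D3(BJ)/def2-SVP the reaction energy of the (methoxycarbonyl)methyl member is -3.4 kcal/mol and that of the fluoro member -5.2 kcal/mol; the difference comes to 1.8 kcal/mol, and the lower value belongs to the fluoro member.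

At ωB97M-V/def2-TZVP, -2.0 kcal/mol is computed as the reaction energy of the (methoxycarbonyl)methyl member, -4.9 kcal/mol as that of the fluoro member; the fluoro member's reaction energy is the lower of the two, by 2.9 kcal/mol.

The difference, the fluoro member's reaction energy less the (methoxycarbonyl)methyl member's, is itself a reaction energy: that of a formal exchange, the fluoro member's reaction run forwards and the (methoxycarbonyl)methyl member's run backwards.

The shifts from B3LYP-D3(BJ)/def2-SVP to ωB97M-V/def2-TZVP are +1.4 kcal/mol (the (methoxycarbonyl)methyl member) and +0.3 kcal/mol (the fluoro member): the difference goes from -1.8 kcal/mol to -2.9 kcal/mol, a change of 1.1 kcal/mol.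

For this class the count runs over 249 pairs, which draw on 225 reactions: the median shift of a reaction energy is 0.6 kcal/mol in size, the median change of a difference 0.5 kcal/mol; eight in ten differences change by 1.2 kcal/mol or less; 157 pairs can be ranked at B3LYP-D3(BJ)/def2-SVP, and at ωB97M-V/def2-TZVP the ranking is unchanged in 139, reversed in none and lost, as too close, in 18; that count includes this pair.

In the case of one more pair from this class, take the difference as it stands at B3LYP-D3(BJ)/def2-SVP and use that value at ωB97M-V/def2-TZVP: eight pairs out of ten stay within 1.2 kcal/mol; the lower member stays the lower in 139 of 157 pairs that can be ranked; single reaction energies are shifted more, but less than twice as much: 0.6 kcal/mol against 0.5 kcal/mol in the median; the accuracy of either level is not what these counts test.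

This pair: a change of 1.1 kcal/mol in the difference, within the 1.2 kcal/mol that covers eight pairs in ten; at B3LYP-D3(BJ)/def2-SVP as at ωB97M-V/def2-TZVP, the lower reaction energy belongs to the fluoro member.

How often such an estimate holds was counted on some computed cases of the class; for further cases it may hold less often.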